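Trace the path of the step `CO[C:4](=[CH2:5])[N-:1][N+:3]#[C:9]C1CCCC1>>CO[C:4]1=[N:1][N:3]=[C:9](C2CCCC2)[CH2:5]1` and state how high its barrier is.

Start with the groups on the reacting atoms. C4 carries a methoxy group and stands in a double bond to C5, a methylene end with two hydrogens. C4 is also bonded to N1, which bears the formal negative charge. N1 is bonded to N3, which bears the formal positive charge, and N3 is joined by a triple bond to C9. C9 carries the cyclopentyl group and has no hydrogen. The atoms C5, C4, N1, N3 and C9 thus form an open chain, and its two ends are C5 and C9.

In the product these two ends are bonded to each other, and the bond that forms is C9-C5. The product is drawn with a new ring of five atoms, three of carbon and two of nitrogen, and it carries no formal charge. The methoxy group stays on C4, and the cyclopentyl group stays on C9. Around the new ring the drawing changes as well. N1-C4 rises to a double bond. C4-C5 drops to a single bond. C9-N3 is drawn triple in the reactant and double in the product.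

As drawn, from left to right, this step is a 1,5-electrocyclisation of an N-vinyl nitrile imine.

The drawing leaves two things open: how high the climb is and where the transition state lies. The setting, unless another is named: electronic energy, B3LYP-D3(BJ)/def2-SVP, the gas phase, with a barrier measured from the minimum at the reactant end of the path. The bond orders are of Wiberg's kind, in the IAO basis.

Look at the atoms C9 and C5: at 3% of the stretch of the path in which the bonds change, the electronic energy at B3LYP-D3(BJ)/def2-SVP in the gas phase is 12.0 kcal/mol above the minimum at the reactant end of the path, with C9-C5 at 2.71 Å (bond order 0.14). Where does the transition state lie? The transition state is reached at 25% of the stretch of the path in which the bonds change. How high is the barrier? The calculation gives a 14.7 kcal/mol barrier in electronic energy above the minimum at the reactant end of the path at B3LYP-D3(BJ)/def2-SVP in the gas phase. Beside it stands a 12.1 kcal/mol barrier in electronic energy above the minimum at the reactant end of the path at ωB97M-V/def2-TZVP//B3LYP-D3(BJ)/def2-SVP in the gas phase. How far has the bond change come at the transition state? Judged by how far the bond change has come at the transition state, 22% (under 40% early, over 60% late), the transition state is early; the per cent of the stretch says where it lies on the way, which is another measure. The path runs in one stage.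

Where on the path does C9-C5 reach the middle of its change? C9-C5 is half changed at 47% of the stretch of the path in which the bonds change. Look again at the atoms C9 and C5: at 97% of the stretch of the path in which the bonds change, the electronic energy at B3LYP-D3(BJ)/def2-SVP in the gas phase is 28.2 kcal/mol below the minimum at the reactant end of the path, with C9-C5 at 1.68 Å (bond order 0.94). From the point at 97% of that stretch the energy has 14.9 kcal/mol yet to fall to the minimum at the product end of the path. The step comes with a reaction energy of -43.1 kcal/mol in electronic energy between the minima at the two ends of the path at B3LYP-D3(BJ)/def2-SVP in the gas phase. With the geometries unchanged, a better level, ωB97M-V/def2-TZVP, gives this step a reaction energy of -53.9 kcal/mol.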